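`N#C[C:2]1=[CH:8][CH:9]=[CH:6]C1.N#C[CH:4]=[CH2:3]>>N#C[C@:2]12C[C@H:6]([CH:9]=[CH:8]1)[CH2:3][C@H:4]2C#N`

`Cl[C:2]1=[CH:8][CH:9]=[CH:6]C1.N#C[CH:4]=[CH2:3]>>N#C[C@H:4]1[C@@:2]2(Cl)C[C@H:6]([CH:9]=[CH:8]2)[CH2:3]1`

The two reactions drawn here belong to one class: read from left to right, each is a Diels-Alder reaction.

The single change between the two structures is the group on C2: a cyano group in the cyano member, a chlorine atom in the chloro member. Each diene is a substituted cyclopentadiene, a five-membered carbon ring with double bonds at C2-C8 and C9-C6 and one methylene carbon linking C6 back to C2. The partner in both reactions is acrylonitrile, an alkene with a methylene end, C3, and a carbon, C4, that carries its own cyano group. In both members two bonds form: C2-C4 forms and C6-C3 forms. No bond breaks outright. C2-C8 drops to a single bond, C9-C6 drops to a single bond and C4-C3 drops to a single bond, while C8-C9 rises to a double bond. The changed group sits directly on a reacting atom: C2 is one end of the diene and gains a bond to C4. Each product is a bridged bicycle, with a six-membered ring of C2, C8, C9, C6, C3 and C4 spanned by the old methylene carbon. C2 is now a bridgehead that holds the changed group, right beside C4 and its cyano group.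

The numbers compared are barriers at B3LYP-D3(BJ)/def2-SVP in the gas phase; two barriers that lie 1.0 kcal/mol or less apart count as too close to call; one set of geometries, from B3LYP-D3(BJ)/def2-SVP, serves both kinds of energy, and the harmonic frequencies come from there too; the two barriers have the same kind of zero: the separated molecules; the free energies are for 298.15 K, each molecule taken as an ideal gas at 1 atm; at the saddle point the two molecules move as one: of two molecules' translation and rotation only one molecule's is left, and the free energy counts that loss where the electronic energy does not. The members are compared by their exo transition states, and the endo ones are left out.

In electronic energy, the cyano member has a barrier of 11.9 kcal/mol and the chloro member one of 9.0 kcal/mol: the two lie 2.9 kcal/mol apart, and the chloro member has the lower barrier.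

In free energy the barrier is 26.7 kcal/mol for the cyano member and 23.9 kcal/mol for the chloro member; the gap is 2.8 kcal/mol, and the lower barrier is the chloro member's.

Between electronic energy and free energy the two barriers move by +14.8 kcal/mol (the cyano member) and +14.9 kcal/mol (the chloro member); taken as the chloro member's barrier less the cyano member's, the gap is -2.9 kcal/mol in electronic energy and -2.8 kcal/mol in free energy, a move of 0.1 kcal/mol.

Across 3,505 counted pairs of 3,749 reactions in this class, 15.0 kcal/mol is the median size of a barrier's move and 0.3 kcal/mol that of a gap's; eight of ten gaps move by 0.7 kcal/mol or less; among the 2,051 pairs with a called gap in electronic energy the order is the same in free energy for 1,832, the other way round for 1 and too close to call for 218; this pair is among those counted.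

Turning to a further pair of the class, the gap in electronic energy carries over to free energy as it is, within 0.7 kcal/mol in eight cases of ten; the barriers themselves move at least twice as far: 15.0 kcal/mol in the median against 0.3 kcal/mol; how true the harmonic treatment is lies outside these numbers.

With 0.1 kcal/mol, the move of this pair's gap lies within the allowance of 0.7 kcal/mol; the order of the two holds, with the chloro member the lower in electronic energy as in free energy.

How often such an estimate holds was counted on some computed cases of the class; for further cases it may hold less often.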